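Look at the two molecules as drawn. In `C[C:1]#[N+:4][S-:5]` a methyl group sits on C1, C1 is triple-bonded to N4, and N4 carries S5 at the end of the chain, with a formal plus on N4 and a formal minus on S5. In `COC(=O)O[CH:6]=[C:9](C)C` the double bond runs between C6 and C9. C6 carries one hydrogen and the oxygen of the carbonate group; C9 carries two methyl groups. So the two ends of the double bond carry different groups, and C1 and S5 are the two ends of the other molecule.

Joining those ends to the double bond closes a ring, and this can happen in two ways. On the methyl-bearing carbon at carbon path, C1-C9 forms and S5-C6 forms, giving `COC(=O)O[C@@H:6]1[S:5][N:4]=[C:1](C)[C:9]1(C)C`. There the sulfur sits on the carbon with the carbonate oxygen, and the carbon with two methyl groups sits next to C1. On the methyl-bearing carbon at sulfur path, C1-C6 forms and S5-C9 forms, giving `COC(=O)O[C@@H:6]1[C:1](C)=[N:4][S:5][C:9]1(C)C`. There the carbon with two methyl groups sits next to sulfur, and the carbon with the carbonate oxygen sits next to C1. Each product has a five-membered ring. In both, C6-C9 drops to a single bond, and C1-N4, drawn triple in the starting molecule, is drawn double in each product.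

Three questions are open. How long are the two new bonds at each transition state? How high is each barrier? And how do the two transition states compare?

Take the pairing of C1 with C9 and S5 with C6: the optimised structure has C1-C9 at 2.24 Å and S5-C6 at 2.73 Å at the transition state of the methyl-bearing carbon at carbon path. Now swap the pairing to C1 with C6 and S5 with C9, and the optimised structure has C1-C6 at 2.21 Å and S5-C9 at 2.75 Å at the transition state of the methyl-bearing carbon at sulfur path.

Both routes start from the same two molecules, and their barriers can be set side by side. The level is ωB97M-V/def2-TZVP//B3LYP-D3(BJ)/def2-SVP in the gas phase and the energies are given in electronic energy, unless something else is named; a barrier is counted from the separated molecules. The barrier in electronic energy above the separated molecules at ωB97M-V/def2-TZVP//B3LYP-D3(BJ)/def2-SVP in the gas phase on the methyl-bearing carbon at sulfur path, 13.5 kcal/mol, and that on the methyl-bearing carbon at carbon path, 13.2 kcal/mol, are about the same. Put as one gap, the barrier in electronic energy above the separated molecules at ωB97M-V/def2-TZVP//B3LYP-D3(BJ)/def2-SVP in the gas phase of the methyl-bearing carbon at carbon path and that of the methyl-bearing carbon at sulfur path lie 0.3 kcal/mol apart, which counts as about the same. On that footing, the methyl-bearing carbon at carbon path and the methyl-bearing carbon at sulfur path lie too close to name a winner.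

Now the two transition states themselves, beginning with how they are described: bond orders are Wiberg bond orders in the IAO basis and charges are IAO charges, at B3LYP-D3(BJ)/def2-SVP. The two paths are about the same in the charge on C1 and the charge on S5, all at the transition state. How far along the way do they stand? The transition state is early in both paths.

The two carbons of the drawn double bond remain to be read. With C1 going to C9, the carbon taken up by C1 carries -0.03 e on C9 at the transition state of the methyl-bearing carbon at carbon path, and the one taken up by S5 carries 0.04 e on C6. With C1 going to C6, the carbon taken up by C1 carries -0.01 e on C6 at the transition state of the methyl-bearing carbon at sulfur path, and the one taken up by S5 carries 0.04 e on C9.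

Then the two rings as products. The reaction energy in electronic energy between the separate, relaxed molecules of the two sides at ωB97M-V/def2-TZVP//B3LYP-D3(BJ)/def2-SVP in the gas phase on the methyl-bearing carbon at sulfur path, -48.3 kcal/mol, is higher than that on the methyl-bearing carbon at carbon path, -50.2 kcal/mol. For a second reading of the barriers, the barrier in electronic energy above the separated molecules at B3LYP-D3(BJ)/def2-SVP in the gas phase on the methyl-bearing carbon at sulfur path, 8.1 kcal/mol, and that on the methyl-bearing carbon at carbon path, 8.2 kcal/mol, are about the same.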